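Let us begin with what the forecaster could see. It saw the structures and the bonds that change, and it saw no number of the calculation. On the board we have `C/[N:6]=[N+:4](\C)[N-:8]c1ccccc1Cl.C[C:5]#[CH:1]>>C[N:6]1[N:4](C)[N:8](c2ccccc2Cl)[C:5](C)=[CH:1]1`. As drawn, from left to right, this step is a 1,3-dipolar cycloaddition of an azimine to an alkyne. Partner A is `C/[N:6]=[N+:4](\C)[N-:8]c1ccccc1Cl`, which bears N4, N6 and N8, and partner B is `[CH:1]#[C:5]C`, which bears C1 and C5.

Let us read the drawing. N6 carries a methyl group and is drawn double to N4, the cationic centre, which bears a second methyl group. N8 is the anionic end and bears the ortho-chlorophenyl ring. C1 is the terminal alkyne carbon with its hydrogen, and C5 carries the methyl group of the alkyne. Two bonds form, N6-C1 and N8-C5, the N6-N4 double bond drops to a single bond, and the drawn product is a five-membered ring with a double bond between C5 and C1.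

The forecaster reasoned that C1 should be the exposed end of the alkyne and that the small methyl group on N6 should leave that pairing the more advanced. It expected N6-C1 to be clearly the shorter partial bond at the transition state. It expected N8-C5 to be the longer one because the aryl group and the extra electron density on N8 should hold that bond back. The forecaster reasoned that the azimine would be a high-energy dipole because the aryl group would only weakly stabilise the anionic nitrogen. It assumed an unactivated alkyne as the other component. It expected a barrier lower than that of a simple azide with a plain alkyne. The forecaster pictured an intermediate point on the path, and it concluded that the transition state would be central.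

We turn to the calculation, where the path has a single stage. Start at the terminal carbon, where the saddle point shows an N6-C1 distance of 1.99 Å at the transition state. The forecast of 2.20 Å for N6-C1 came out 0.21 Å too long. At the substituted carbon the calculation has an N8-C5 distance of 2.32 Å. The forecast of 2.35 Å for N8-C5 came out 0.03 Å too long, which counts as a hit. At the product end we have an N6-C1 distance of 1.41 Å at the product end of the path and an N8-C5 distance of 1.46 Å.

We want a second measure beside the distances. The bond orders are of Wiberg's kind, in the IAO basis and the charges are IAO charges, at B3LYP-D3(BJ)/def2-SVP. We read an N6-C1 bond order of 0.42 at the transition state and an N8-C5 bond order of 0.26. Inside the partners stand an N6-N4 bond order of 1.26, an N4-N8 bond order of 1.27 and a C1-C5 bond order of 2.44. How far along are the forming bonds? N6-C1 stands at 39% of its change in bond order, and N8-C5 stands at 27% of its change in bond order. The two forming bonds have made 33% of their change in bond order on average, with a synchronicity of 0.82 at the transition state. The blind forecast that the transition state would be central does not hold: this is an early transition state.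

Next the frontier orbitals. The gap from the HOMO of partner A to the LUMO of partner B at B3LYP-D3(BJ)/def2-SVP, 6.8 eV, is larger than the gap from the HOMO of partner B to the LUMO of partner A at B3LYP-D3(BJ)/def2-SVP, 5.7 eV. The partners carry a net charge of 0.01 e on partner A at the transition state and a net charge of -0.01 e on partner B at the transition state.

Now the energies. Barriers are counted from the separated molecules; unless something else is named they are given in electronic energy, in the gas phase, at ωB97M-V/def2-TZVP//B3LYP-D3(BJ)/def2-SVP. The step as a whole comes with a -55.3 kcal/mol reaction energy in electronic energy between the separate, relaxed molecules of the two sides at ωB97M-V/def2-TZVP//B3LYP-D3(BJ)/def2-SVP in the gas phase. For the partners themselves, the electronic distortion energy of partner A at B3LYP-D3(BJ)/def2-SVP in the gas phase, 15.0 kcal/mol, is larger than that of partner B, 11.7 kcal/mol. Between them stands an electronic interaction energy of -14.4 kcal/mol between the two distorted partners at the transition state at B3LYP-D3(BJ)/def2-SVP in the gas phase. How high is the climb? First comes a barrier of 12.2 kcal/mol in electronic energy above the separated molecules at B3LYP-D3(BJ)/def2-SVP in the gas phase. Then comes a barrier of 16.9 kcal/mol in electronic energy above the separated molecules at ωB97M-V/def2-TZVP//B3LYP-D3(BJ)/def2-SVP in the gas phase. The blind forecast of 18.0 kcal/mol for the barrier in electronic energy above the separated molecules at ωB97M-V/def2-TZVP//B3LYP-D3(BJ)/def2-SVP in the gas phase came out 1.1 kcal/mol too high, which counts as a hit.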